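In `C[CH:5]=[O:8].C/[CH:7]=[CH:1]\O>>C[CH:5]1[O:8][CH:1](O)[CH:7]1C` the bonds to be made are C5-C7 and O8-C1, while the double bonds C1-C7 and C5-O8 each drop to a single bond. This step is classed by the bonds that change in it: a carbon-carbon bond forms, a carbon-oxygen bond forms, a carbon-carbon double bond becomes a single bond and a carbon-oxygen double bond becomes a single bond; the other members are steps that start from two molecules, taken from a public data set and computed anew, that share this pattern. Of a structure only the changing bonds, and which of them have an atom in common, decide on membership; 10 non-hydrogen atoms is the largest member's size. One reactant, `C[CH:5]=[O:8]`, is acetaldehyde: the carbonyl carbon C5 carries a methyl group and a hydrogen, and the carbonyl oxygen O8 is bonded to C5 alone. The other reactant, `C/[CH:7]=[CH:1]\O`, is an enol: C1 carries the hydroxyl group and a hydrogen, C7 carries a methyl group and a hydrogen, and the methyl and hydroxyl groups are drawn cis across the double bond. Each molecule offers two adjacent atoms to the new connections, C5 and O8 from the aldehyde, C7 and C1 from the enol. The carbonyl carbon pairs with the methyl-bearing end of the enol, and the carbonyl oxygen pairs with the hydroxyl-bearing end. At the saddle point C5, C7, C1 and O8 form a ring of four atoms. The product `C[CH:5]1[O:8][CH:1](O)[CH:7]1C` is an oxetane, with a new saturated ring of three carbons and one oxygen. In it C1 bears two oxygens, the hydroxyl group and O8, and C7 bears three carbons and a hydrogen. On geometries from B3LYP-D3(BJ)/def2-SVP throughout: electronic energies in the gas phase, with barriers from the separated molecules. Between B3LYP/def2-SVP and B3LYP-D3(BJ)/def2-SVP this step's barrier moves by -5.1 kcal/mol: from 46.9 kcal/mol to 41.8 kcal/mol. Eight of ten of the 193 steps of its class computed alike show a move between -7.1 kcal/mol and -4.8 kcal/mol, with a median of -5.7 kcal/mol: this step lies inside that span. With the median of the class added, the barrier at B3LYP/def2-SVP met the one at B3LYP-D3(BJ)/def2-SVP within 1.4 kcal/mol in eight of ten or more of the counted steps; the same sum and allowance serve for a next step computed alike. Left as it stands, this step's 46.9 kcal/mol at B3LYP/def2-SVP lies 5.1 kcal/mol from its barrier at B3LYP-D3(BJ)/def2-SVP; adding the median gives 41.2 kcal/mol and leaves 0.6 kcal/mol: within the allowance. The 193 steps counted include this step.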